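At the reactant end of the path stand two separate molecules, and the reaction as drawn is `O=C(C(F)(F)F)[C:3]1=[CH:7][CH2:9][CH2:5][CH:12]=[CH:13]1.N#C/[CH:4]=[CH:10]/C#N>>O=C(C(F)(F)F)[c:3]1[cH:7][cH:9][cH:5][cH:12][cH:13]1.N#C[CH2:4][CH2:10]C#N`.

As drawn, from left to right, this step is a transfer of two hydrogens from a dihydroarene to an alkene, drawn as one step.

One molecule is a six-membered ring. C3 carries the carbonyl group with its trifluoromethyl group and is doubly bonded to C7. C7 is joined to C9, C9 to C5 and C5 to C12. C12 is doubly bonded to C13, and C13 is joined back to C3. C9 and C5 are the two neighbouring saturated ring carbons, and each holds one of the two hydrogens that move: H9 on C9, H5 on C5. The other molecule is a carbon-carbon double bond between C4 and C10, with a cyano group on each of these two carbons.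

Four bonds are drawn as made or broken. H9-C9 and C5-H5 break. H9-C4 and H5-C10 form. C4-C10 drops to a single bond. On the product side the ring is drawn as a benzene ring that still carries its carbonyl group, and the alkene has become a saturated chain with two methylene ends. The carbonyl group, the trifluoromethyl group and the cyano groups stand outside the bonds drawn as changing.

By bond order is meant the Wiberg bond order in the IAO basis. Unless something else is named, an energy here is an electronic energy at B3LYP-D3(BJ)/def2-SVP in the gas phase, and a barrier is counted from the complex of the two partners. Each of the two hydrogens has a carbon it leaves and a carbon it reaches: H9 leaves C9 for C4, and H5 leaves C5 for C10. The atoms to watch are therefore those of H9-C4, H5-C10, H9-C9 and C5-H5. At 2% of the stretch of the path in which the bonds change the electronic energy at B3LYP-D3(BJ)/def2-SVP in the gas phase is 15.7 kcal/mol above the complex of the two partners, with H9-C4 at 1.93 Å (bond order 0.05), H5-C10 at 2.00 Å (0.05), H9-C9 at 1.11 Å (0.86), C5-H5 at 1.11 Å (0.89).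

Where on this stretch does the transition state lie? The transition state lies at 48% of the stretch of the path in which the bonds change. Judged by how far the bond changes have come, the transition state is early.

How high is that saddle point? The climb to it is a 30.0 kcal/mol barrier in electronic energy above the complex of the two partners at B3LYP-D3(BJ)/def2-SVP in the gas phase, and beside that stands a 38.0 kcal/mol barrier in electronic energy above the complex of the two partners at ωB97M-V/def2-TZVP//B3LYP-D3(BJ)/def2-SVP in the gas phase.

The path has a single stage.

Beyond the saddle point, how do H9-C4, H5-C10, H9-C9 and C5-H5 stand? At 77% of the stretch of the path in which the bonds change the electronic energy at B3LYP-D3(BJ)/def2-SVP in the gas phase is 0.8 kcal/mol below the complex of the two partners, with H9-C4 at 1.10 Å (bond order 0.81), H5-C10 at 1.11 Å (0.80), H9-C9 at 1.71 Å (0.10), C5-H5 at 1.70 Å (0.11).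

At 77% of that stretch the path is not yet at its end: the energy there lies 36.3 kcal/mol above the minimum at the product end of the path. The step as a whole has a reaction energy of -37.1 kcal/mol in electronic energy between the minima at the two ends of the path at B3LYP-D3(BJ)/def2-SVP in the gas phase.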